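What has to be made and broken in `C[CH2:7][NH:3][C:8](C)(C)[CH3:5]>>C/[CH:7]=[NH+:3]\[C-:8](C)C.[CH4:5]`?

The bond C5-H7 forms, while C8-C5 and C7-H7 break. Steps of two public data sets, computed anew, with the same pattern of forming, breaking and order-changing bonds between the same elements make up its class.

Start with the molecule on the left, `C[CH2:7][NH:3][C:8](C)(C)[CH3:5]`, a neutral secondary amine with no ring. N3 carries one hydrogen and two carbon groups. One of these is an ethyl group: C7 is its methylene carbon, and it bears H7, a second hydrogen and a methyl group. The other is a tert-butyl group: C8 is its central carbon, bonded to N3 and to three methyl groups. C5 is the carbon of one of those three methyl groups, and it bears three hydrogens of its own.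

Now look at what the step asks of these atoms. H7 leaves C7, and C5 leaves C8 with its three hydrogens. H7 and C5 are joined in the same step, and they depart as methane, `[CH4:5]`. At the saddle point, the reacting atoms H7, C5, C8, N3 and C7 stand in a ring of five atoms.

The other product is `C/[CH:7]=[NH+:3]\[C-:8](C)C`. What is new in it is the double bond: C7-N3 rises to a double bond. C7 now bears one hydrogen and its methyl group. N3 bears its hydrogen and a formal positive charge. C8 bears the two remaining methyl groups and a formal negative charge. As drawn, C8 and the methyl group on C7 stand on the same side of the double bond, and the two formal charges leave this product neutral overall.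

On geometries from B3LYP-D3(BJ)/def2-SVP throughout: electronic energies in the gas phase, with barriers from the minimum at the reactant end of the path. +0.4 kcal/mol: by so much this step's barrier moves from M06-2X/def2-TZVP, 83.5 kcal/mol, to ωB97M-V/def2-TZVP, 83.9 kcal/mol. The 79 steps of its class computed alike show +0.4 kcal/mol in the median for that change, eight of ten between -0.1 kcal/mol and +0.8 kcal/mol: this step lies inside that span. A small median move, +0.4 kcal/mol: what counts on a next step of this class computed alike is the allowance, 0.5 kcal/mol around the barrier at M06-2X/def2-TZVP with the median added: it held in eight of ten or more of these steps. For this step too the sum came within the allowance: 83.9 kcal/mol, 0.0 kcal/mol from its barrier at ωB97M-V/def2-TZVP; taken as it is, the barrier at M06-2X/def2-TZVP misses that at ωB97M-V/def2-TZVP by 0.4 kcal/mol; this step is itself among the 79 steps counted.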